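`C[C:6]([O:5][C@@H:2](c1ccncc1)[CH:8]=[CH2:4])=[NH:9]`

In the imidate, C2 carries a pyridine ring and the oxygen O5, and it is joined to C8, the inner carbon of a terminal alkene whose methylene end is C4. O5 leads to C6, which bears a methyl group and is double-bonded to N9, a nitrogen with one hydrogen. The reaction as drawn is `C[C:6]([O:5][C@@H:2](c1ccncc1)[CH:8]=[CH2:4])=[NH:9]>>C[C:6](=[O:5])[NH:9][CH2:4]/[CH:8]=[CH:2]/c1ccncc1`. The step drawn here, read from left to right, is a [3,3]-sigmatropic rearrangement of an allylic imidate to an amide (the Overman type). In the drawing, N9-C4 forms and O5-C2 breaks. C6-O5 and C2-C8 each rise to a double bond, while N9-C6 and C8-C4 each drop to a single bond. At the saddle point the reacting atoms form a ring of six atoms, in a chair.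

From the structures one would expect the barrier to be set by the cost of stretching the carbon-oxygen bond while the nitrogen stands far from C4. The forecaster reasoned that the pyridine ring would ease the departure of oxygen by stabilizing partial positive character at C2, a premise that is probably mistaken, since this ring is electron-withdrawing and a poor stabilizer of positive charge. It judged that a shift of this type would need heating but no catalyst. For the energy of the step, the forecaster expected a strong release: a carbon-nitrogen double bond would give way to the much stronger carbon-oxygen double bond of an amide. The new alkene should also gain conjugation with the pyridine ring, and the exchange of the two single bonds should roughly cancel.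

The level is ωB97M-V/def2-TZVP//B3LYP-D3(BJ)/def2-SVP in the gas phase, the energies are given in electronic energy and a barrier is counted from the reactant at its lowest located minimum, unless something else is named. The calculation finds a barrier of 40.1 kcal/mol at ωB97M-V/def2-TZVP//B3LYP-D3(BJ)/def2-SVP in the gas phase, in electronic energy, above the reactant at its lowest located minimum. The blind forecast of 27.0 kcal/mol for the barrier in electronic energy above the reactant at its lowest located minimum at ωB97M-V/def2-TZVP//B3LYP-D3(BJ)/def2-SVP in the gas phase proved 13.1 kcal/mol too low.

That electronic value is where the kinds of energy begin. Going on to zero-point energy, the count stands at a barrier of 38.6 kcal/mol at ωB97M-V/def2-TZVP//B3LYP-D3(BJ)/def2-SVP in the gas phase, in electronic energy with zero-point energy, above the reactant at its lowest located minimum. Enthalpy comes next, with a barrier of 38.3 kcal/mol at ωB97M-V/def2-TZVP//B3LYP-D3(BJ)/def2-SVP in the gas phase, in enthalpy, above the reactant at its lowest located minimum. The harmonic free energy brings a barrier of 39.2 kcal/mol at ωB97M-V/def2-TZVP//B3LYP-D3(BJ)/def2-SVP in the gas phase, in free energy (harmonic, 1 atm), above the reactant at its lowest located minimum. Going from electronic energy to free energy (harmonic, 1 atm) at B3LYP-D3(BJ)/def2-SVP in the gas phase moves the barrier, counted from the reactant at its lowest located minimum, by 0.9 kcal/mol: the two values count as about the same. The treatment of low modes after Grimme brings a barrier of 39.0 kcal/mol at ωB97M-V/def2-TZVP//B3LYP-D3(BJ)/def2-SVP in the gas phase, in free energy (low modes after Grimme, 1 atm), above the reactant at its lowest located minimum.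

The standard state of a free energy names the pressure of a gas or the concentration of a dissolved species to which its value refers. Referred to a concentration, the two free energies read as a barrier of 39.2 kcal/mol at ωB97M-V/def2-TZVP//B3LYP-D3(BJ)/def2-SVP in the gas phase, in free energy (harmonic, 1 M), above the reactant at its lowest located minimum and a barrier of 39.0 kcal/mol at ωB97M-V/def2-TZVP//B3LYP-D3(BJ)/def2-SVP in the gas phase, in free energy (low modes after Grimme, 1 M), above the reactant at its lowest located minimum.

So far the count has started from the reactant at its lowest located minimum. The minimum at the reactant end of the path is a starting point of its own, and from it the calculation gives a barrier of 32.1 kcal/mol at ωB97M-V/def2-TZVP//B3LYP-D3(BJ)/def2-SVP in the gas phase, in electronic energy, above the minimum at the reactant end of the path.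

Now to where the step leads. The step has a reaction energy of -18.0 kcal/mol at ωB97M-V/def2-TZVP//B3LYP-D3(BJ)/def2-SVP in the gas phase, in electronic energy, between the reactant and the product, each at its lowest located minimum. The blind forecast of -18.0 kcal/mol for the reaction energy in electronic energy between the reactant and the product, each at its lowest located minimum at ωB97M-V/def2-TZVP//B3LYP-D3(BJ)/def2-SVP in the gas phase proved exactly right, which counts as a hit. The path has a reaction energy of -26.1 kcal/mol at ωB97M-V/def2-TZVP//B3LYP-D3(BJ)/def2-SVP in the gas phase, in electronic energy, between the minima at the two ends of the path. The geometry level has a reaction energy of -30.4 kcal/mol at B3LYP-D3(BJ)/def2-SVP in the gas phase, in electronic energy, between the minima at the two ends of the path.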